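Take a good look at this reaction, all of you: `C[CH:1]=[N+:9]=[N-:8].CC(=O)N[C:4](C)=[CH2:6]>>CC(=O)N[C@@:4]1(C)[N:8]=[N:9][C@H:1](C)[CH2:6]1`. The forecaster reasoned that the substituents would decide how it goes. As drawn, from left to right, this step is a 1,3-dipolar cycloaddition of a diazo compound to an alkene. Partner A is `C[CH:1]=[N+:9]=[N-:8]`, which bears C1, N8 and N9, and partner B is `[CH2:6]=[C:4](C)NC(C)=O`, which bears C4 and C6.

Read the structures with me before you think about energies. In partner A, C1 carries a methyl group and is bonded to N9, and N9 is bonded to the terminal nitrogen N8. In partner B, C4 carries a methyl group and the acetamido group, and it is double-bonded to the methylene end C6. The drawn product has a ring of five atoms: C4, N8, N9, C1 and C6. Two bonds form, C1-C6 and N8-C4. As drawn, C1-N9 drops to a single bond, and C6-C4 drops to a single bond too.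

What did the forecaster make of those substituents? It reasoned that the amide nitrogen on C4 would push electron density onto C6. That should make C6 the nucleophilic end of partner B and C4 the electrophilic end. The forecaster assumed that C1 would be the nucleophilic end of partner A and N8 the electrophilic one. The forecaster concluded that C1-C6 would join nucleophile to nucleophile, and that N8-C4 would join electrophile to electrophile.

What should that do to the barrier? The forecaster argued that this mismatch should raise it, and that N8 would also have to approach a carbon already carrying the methyl and acetamido groups. From those two effects the forecaster inferred a definite figure for the barrier.

And the geometry? The forecaster reasoned that the mismatch would favour neither bond strongly. The forecaster expected C1-C6 to be the more advanced bond in the mistaken belief that it would link the two least encumbered atoms (the terminal N8 is in fact less encumbered than the methyl-bearing C1). N8-C4 should trail it at a longer distance.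

Where on the path would you put the transition state? The forecaster reasoned that a strongly exergonic step should keep the transition state from being late. With the barrier in mind, the forecaster concluded that the transition state would be central.

Now we turn to the calculation, and one convention comes along: the level is ωB97M-V/def2-TZVP//B3LYP-D3(BJ)/def2-SVP in the gas phase, the energies are given in free energy (harmonic, 1 atm) and a barrier is counted from the complex of the two partners, unless something else is named. Take the basic form of the path as well: the path runs in one stage.

How high is the climb? The calculation gives a 22.8 kcal/mol barrier at ωB97M-V/def2-TZVP//B3LYP-D3(BJ)/def2-SVP in the gas phase, in free energy (harmonic, 1 atm), above the complex of the two partners. The blind forecast of 24.0 kcal/mol for the barrier in free energy (harmonic, 1 atm) above the complex of the two partners at ωB97M-V/def2-TZVP//B3LYP-D3(BJ)/def2-SVP in the gas phase was 1.2 kcal/mol too high, which counts as a hit. The whole step comes to a reaction energy of -28.9 kcal/mol at ωB97M-V/def2-TZVP//B3LYP-D3(BJ)/def2-SVP in the gas phase, in free energy (harmonic, 1 atm), between the minima at the two ends of the path.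

Now go to the saddle point with your ruler. The saddle point shows a C1-C6 distance of 2.20 Å at the transition state, beside a C1-C6 distance of 1.54 Å at the product end of the path. The blind forecast of 2.25 Å for C1-C6 at the transition state was 0.05 Å too long, which counts as a hit. Next, take the nitrogen end of the ring, where the optimised structure has an N8-C4 distance of 2.38 Å, beside an N8-C4 distance of 1.52 Å at the product end of the path. The blind forecast of 2.55 Å for N8-C4 at the transition state was 0.17 Å too long.

What do the frontier orbitals say about the two partners? In the calculation, the gap from the HOMO of partner B to the LUMO of partner A at B3LYP-D3(BJ)/def2-SVP, 4.9 eV, is smaller than the gap from the HOMO of partner A to the LUMO of partner B at B3LYP-D3(BJ)/def2-SVP, 5.6 eV.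

You need one more convention for the electrons and the bonds: by bond order is meant the Wiberg bond order in the IAO basis, by charge the IAO charge, at B3LYP-D3(BJ)/def2-SVP. Which way has charge moved? Partner A has given up 0.09 e of charge at the transition state, and partner B has taken up 0.09 e of charge at the transition state.

Now count the bonds at the saddle point. The three bonds already present in the partners show a bond order of 1.29 for C1-N9 at the transition state, a bond order of 1.54 for C6-C4 and a bond order of 2.26 for N9-N8. For the new bonds, the bond order of N8-C4 at the transition state, 0.24, is smaller than that of C1-C6, 0.35.

How far have those new bonds come? C1-C6 has covered 36% of the way to its product bond order at the transition state, and N8-C4 has covered 26% of the way to its product bond order. The two forming bonds have made 31% of their change in bond order on average. The blind forecast that the transition state would be central does not hold: the transition state is early.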